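Let us start with what is on the board: `C[N:6]=[N+:3]=[N-:9]` and `CCCC[C:2]#[CH:7]`. The azide chain runs N6, N3, N9. N6 carries a methyl group, N3 sits in the middle with the formal positive charge, and N9 is the bare end with the formal negative charge. The alkyne offers us two carbons: C2 carries the butyl chain, and C7 carries a hydrogen and nothing else. Each end of the azide chain can bond to either end of the triple bond, and the drawings leave us two ways to pair them.

Pair N6 with C2 and N9 with C7, and we have `C[N:6]=[N+:3]=[N-:9].CCCC[C:2]#[CH:7]>>CCCC[c:2]1[n:6](C)[n:3][n:9][cH:7]1`. We call this the path with the substituted carbon at the substituted nitrogen. In its product the butyl chain and the methyl group stand on neighbouring ring atoms. Pair N6 with C7 and N9 with C2, and we have `C[N:6]=[N+:3]=[N-:9].CCCC[C:2]#[CH:7]>>CCCC[c:2]1[n:9][n:3][n:6](C)[cH:7]1`. This is the path with the substituted carbon at the terminal nitrogen. In its product the ring atoms that bear the two groups are both bonded to C7. Two bonds form on each path, and each product has a ring of five atoms, three nitrogens and two carbons. N3 bonds to neither carbon on either path, and it stays the middle atom of the three nitrogens.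

What would one expect from these drawings alone? The forecaster reasoned that neither partner had a strongly polarizing group. It reasoned that the methyl group and the butyl chain were both weak donors. The forecaster mistook N9 for the nucleophilic end of the azide, which is really the substituted nitrogen N6, and reasoned that C7 had the largest empty lobe of the alkyne. It reasoned that this would favour joining N9 to C7. The forecaster likewise mistook N6 for the electrophilic end, which is really the terminal nitrogen N9, and argued that C7 also had the largest filled lobe. It reasoned that this would favour joining N6 to C7. The forecaster judged that these two effects would pull in opposite directions. The forecaster expected that the two barriers would come out close to each other.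

Unless the sentence names something else, read every energy as electronic energy at ωB97M-V/def2-TZVP on geometries from B3LYP-D3(BJ)/def2-SVP in the gas phase and every barrier as measured from the separated molecules. Now the heights of the two saddle points: the blind forecast that the two barriers would come out about the same holds: the barrier in electronic energy above the separated molecules at ωB97M-V/def2-TZVP//B3LYP-D3(BJ)/def2-SVP in the gas phase on the substituted carbon at substituted nitrogen path, 20.3 kcal/mol, and that on the substituted carbon at terminal nitrogen path, 20.4 kcal/mol, are about the same.

Let us walk each path to its transition state, where the reacting atoms form a ring of five atoms. For the progress of the bonds, by bond order is meant the Wiberg bond order in the IAO basis, at B3LYP-D3(BJ)/def2-SVP. Take the path with the substituted carbon at the substituted nitrogen. Its saddle point shows 2.23 Å for N6-C2 and 2.14 Å for N9-C7 at the transition state of the substituted carbon at substituted nitrogen path. On the bond orders, N6-C2 has covered 20% of the way to its product bond order, and N9-C7 has covered 24% of the way to its product bond order. Now we turn to the path with the substituted carbon at the terminal nitrogen. Here the saddle point shows 2.18 Å for N6-C7 and 2.19 Å for N9-C2 at the transition state of the substituted carbon at terminal nitrogen path. Its bond orders tell us that N6-C7 has covered 22% of the way to its product bond order, and N9-C2 has covered 22% of the way to its product bond order.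

We set the two heights side by side. The barrier in electronic energy above the separated molecules at ωB97M-V/def2-TZVP//B3LYP-D3(BJ)/def2-SVP in the gas phase of the substituted carbon at terminal nitrogen path and that of the substituted carbon at substituted nitrogen path lie 0.1 kcal/mol apart, which counts as about the same. Our verdict on the pair: the substituted carbon at substituted nitrogen path and the substituted carbon at terminal nitrogen path lie too close to name a winner.

How do the two forming bonds compare within each path? N9-C7 and N6-C2 are about equally far along at the transition state of the substituted carbon at substituted nitrogen path, and N6-C7 and N9-C2 are about equally far along at the transition state of the substituted carbon at terminal nitrogen path. Where do the saddle points sit along the way? The transition state is early in both paths.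

Then we write down the two products, each reached from the same pair of molecules. The reaction energy in electronic energy between the separate, relaxed molecules of the two sides at ωB97M-V/def2-TZVP//B3LYP-D3(BJ)/def2-SVP in the gas phase on the substituted carbon at substituted nitrogen path, -75.0 kcal/mol, and that on the substituted carbon at terminal nitrogen path, -74.9 kcal/mol, are about the same. A second pair of barriers goes on the board beside the first: the barrier in electronic energy above the separated molecules at B3LYP-D3(BJ)/def2-SVP in the gas phase on the substituted carbon at substituted nitrogen path, 14.5 kcal/mol, and that on the substituted carbon at terminal nitrogen path, 14.7 kcal/mol, are about the same.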